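`COC(=O)O[CH:7]=[CH2:8].CC(C)[C:10](=[O:6])[O:5][OH:4]>>COC(=O)O[C@H:7]1[CH2:8][O:4]1.CC(C)[C:10]([OH:6])=[O:5]`

`FC(F)(F)C(F)(F)[CH:7]=[CH2:8].CC(C)[C:10](=[O:6])[O:5][OH:4]>>FC(F)(F)C(F)(F)[C@@H:7]1[CH2:8][O:4]1.CC(C)[C:10]([OH:6])=[O:5]`

The pair shown is made of two reactions of a single class: from left to right as drawn, an epoxidation of an alkene by a peracid (the Prilezhaev reaction) each time.

Both reactions start from the same peracid and end in the same carboxylic acid, and in both the alkene has a methylene end, C8, joined to C7. The left-hand side of the methoxycarbonyloxy member pairs that peracid with an alkene carrying the methoxycarbonyloxy group; the left-hand side of the pentafluoroethyl member pairs it with an alkene carrying the pentafluoroethyl group. Each right-hand side holds the carboxylic acid and an epoxide. The epoxide is a three-membered ring of two carbons and one oxygen.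

The bond changes are the same in both members. The right-hand side has C8-O4 and C7-O4, which close the ring on O4, the peroxide oxygen that carried H4. It also has H4-O6, a new bond on the former carbonyl oxygen. O4-O5 and O4-H4 are gone. C8-C7 drops to a single bond, C10-O6 drops to a single bond, and O5-C10 rises to a double bond.

The one group that is changed sits on C7 on both sides: on an alkene carbon on the left, on a ring carbon of the epoxide on the right. It is attached directly to an atom whose bonds change, in the methoxycarbonyloxy member through its oxygen, in the pentafluoroethyl member through a carbon bearing two fluorines. C8 carries hydrogens alone.

Reactants and products keep the structures optimised at B3LYP-D3(BJ)/def2-SVP, at whichever level their energy is computed; either member's reaction energy is a difference between the separate, relaxed molecules of the two sides: right-hand side less left-hand side; gas phase and electronic energy are common to the four reaction energies; reaction energies are ranked with their signs, the more negative being the lower, and not ranked at 1.0 kcal/mol or less apart.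

At B3LYP-D3(BJ)/def2-SVP the methoxycarbonyloxy member shows a reaction energy of -48.0 kcal/mol, the pentafluoroethyl member one of -46.1 kcal/mol; the difference comes to 1.9 kcal/mol, and the lower value belongs to the methoxycarbonyloxy member.

At B3LYP-D3(BJ)/def2-TZVP the reaction energy of the methoxycarbonyloxy member is -45.2 kcal/mol and that of the pentafluoroethyl member -42.5 kcal/mol; the difference comes to 2.7 kcal/mol, and the lower value belongs to the methoxycarbonyloxy member.

The difference, the pentafluoroethyl member's reaction energy less the methoxycarbonyloxy member's, is what a formal exchange would cost or give: the pentafluoroethyl member's reaction forwards together with the methoxycarbonyloxy member's backwards.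

From B3LYP-D3(BJ)/def2-SVP to B3LYP-D3(BJ)/def2-TZVP, +2.8 kcal/mol is the shift of the methoxycarbonyloxy member's reaction energy and +3.6 kcal/mol that of the pentafluoroethyl member's; the difference was +1.9 kcal/mol and becomes +2.7 kcal/mol: a change of 0.8 kcal/mol.

For this class the count runs over 570 pairs, which draw on 412 reactions: a reaction energy shifts by 2.9 kcal/mol in the median, a difference by 0.2 kcal/mol (sizes only); eight in ten differences change by 0.5 kcal/mol at most; of 314 pairs with a lower member at B3LYP-D3(BJ)/def2-SVP, that member is still the lower at B3LYP-D3(BJ)/def2-TZVP in 302, the other one in none, and the call is too close in 12; this pair was itself counted.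

If a further pair from the class is to be judged, the difference at B3LYP-D3(BJ)/def2-SVP is kept as the estimate at B3LYP-D3(BJ)/def2-TZVP, with 0.5 kcal/mol either way covering eight cases out of ten; of the 314 ranked pairs the ranking survives in 302; the 0.2 kcal/mol of a difference compares with 2.9 kcal/mol for a reaction energy on its own: at least double; agreement between the two settings is counted; the accuracy of either level is a separate matter.

This pair: a change of 0.8 kcal/mol in the difference, outside the 0.5 kcal/mol that covers eight pairs in ten; at B3LYP-D3(BJ)/def2-SVP as at B3LYP-D3(BJ)/def2-TZVP, the lower reaction energy belongs to the methoxycarbonyloxy member.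

How often such an estimate holds was counted on some computed cases of the class; for further cases it may hold less often.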